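Let us draw the ring in which the bonds change. At the saddle point the reacting atoms form a ring of four atoms, and we want to see where it comes from. We start from `CC(C)(C)[c:9]1[n:3][cH:6][o:8][cH:7]1`, a five-membered ring in which C9 carries the tert-butyl group and is joined to N3 and C7, while C6 lies between N3 and O8. The product is `CC(C)(C)[C:9]1([CH:7]=[O:8])[N:3]=[CH:6]1`. Reading one drawing against the other, C9-C6 forms, so a three-membered ring of C9, N3 and C6 closes. C6-O8 breaks, and that opens the five-membered ring. O8 stays on C7, and C7 now hangs from C9 as an aldehyde group. The whole change on the board is `CC(C)(C)[c:9]1[n:3][cH:6][o:8][cH:7]1>>CC(C)(C)[C:9]1([CH:7]=[O:8])[N:3]=[CH:6]1`.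

The saddle point and the minima on both sides of it were optimised at B3LYP-D3(BJ)/def2-SVP, and every other level we look at is a single point on those geometries. What we ask is plain. How high is the climb at the level of the geometries? What does each of the other levels give for it? And how much does the number move when we change the level?

Here we need an energy, and our convention is this: unless something else is named, an energy here is an electronic energy at B3LYP-D3(BJ)/def2-SVP in the gas phase, and a barrier is counted from the minimum at the reactant end of the path.

Now the barriers. For this ring contraction the calculation gives a barrier in electronic energy above the minimum at the reactant end of the path at B3LYP-D3(BJ)/def2-SVP in the gas phase that comes to 91.3 kcal/mol. We take next the level that shares its basis set, and there the calculation gives a barrier in electronic energy above the minimum at the reactant end of the path at B3LYP/def2-SVP//B3LYP-D3(BJ)/def2-SVP in the gas phase that comes to 91.9 kcal/mol. Then we go to the remaining level, where the calculation gives a barrier in electronic energy above the minimum at the reactant end of the path at ωB97M-V/def2-TZVP//B3LYP-D3(BJ)/def2-SVP in the gas phase that comes to 91.0 kcal/mol.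

The reaction energies get their own corner of the board. The calculation gives a reaction energy in electronic energy between the minima at the two ends of the path at B3LYP-D3(BJ)/def2-SVP in the gas phase that comes to 47.9 kcal/mol. Beside it we write a reaction energy in electronic energy between the minima at the two ends of the path at B3LYP/def2-SVP//B3LYP-D3(BJ)/def2-SVP in the gas phase that comes to 49.1 kcal/mol. Under that we write a reaction energy in electronic energy between the minima at the two ends of the path at ωB97M-V/def2-TZVP//B3LYP-D3(BJ)/def2-SVP in the gas phase that comes to 46.1 kcal/mol.

We close with the shifts of the barrier, in the same order of levels. According to the calculation, in electronic energy in the gas phase, the change from B3LYP-D3(BJ)/def2-SVP to B3LYP/def2-SVP//B3LYP-D3(BJ)/def2-SVP moves the barrier, counted from the minimum at the reactant end of the path, by 0.6 kcal/mol, which counts as about the same. And again according to the calculation, in electronic energy in the gas phase, the change from B3LYP-D3(BJ)/def2-SVP to ωB97M-V/def2-TZVP//B3LYP-D3(BJ)/def2-SVP moves the barrier, counted from the minimum at the reactant end of the path, by 0.3 kcal/mol, which counts as about the same.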